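`CC(C)(c1c(F)c(F)c(F)c(F)c1F)[C:6]#[CH:3].C[S:9][OH:8]`

Notes on this step, for later. C3 is the terminal alkyne carbon and carries one hydrogen. C6, the internal alkyne carbon, is bonded to a quaternary carbon that bears two methyl groups and a pentafluorophenyl ring. On the other molecule, S9 carries a methyl group and O8, and O8 carries H8.

Here is the step as drawn: `CC(C)(c1c(F)c(F)c(F)c(F)c1F)[C:6]#[CH:3].C[S:9][OH:8]>>CC(C)(c1c(F)c(F)c(F)c(F)c1F)/[CH:6]=[CH:3]/[S@:9](C)=[O:8]`.

As drawn, from left to right, this step is a syn addition of a sulfenic acid to an alkyne over five centres, giving the vinyl sulfoxide.

Two bonds form, C6-H8 and C3-S9, and O8-H8 breaks.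

How high should the climb be? The forecaster reasoned that the quaternary carbon on C6 would impede the approach and raise the barrier somewhat. The forecaster thought the electron-poor ring should draw some density out of the triple bond. That should make the triple bond a poorer nucleophile toward sulfur and should also help the hydrogen transfer. The forecaster concluded that these effects should roughly cancel and that the barrier should be typical of cyclic additions.

Then the energy of the whole step. The forecaster reasoned that a weak oxygen-hydrogen bond and one pi bond would be exchanged for strong carbon-hydrogen and sulfur-oxygen bonds plus a carbon-sulfur bond. That exchange should run downhill.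

Now to the calculation. What follows is electronic energy at ωB97M-V/def2-TZVP on geometries from B3LYP-D3(BJ)/def2-SVP in the gas phase wherever nothing else is named, with each barrier counted from the separated molecules.

The saddle point sits at a barrier of 13.1 kcal/mol in electronic energy above the separated molecules at ωB97M-V/def2-TZVP//B3LYP-D3(BJ)/def2-SVP in the gas phase.

The blind forecast of 22.0 kcal/mol for the barrier in electronic energy above the separated molecules at ωB97M-V/def2-TZVP//B3LYP-D3(BJ)/def2-SVP in the gas phase lies 8.9 kcal/mol over the calculated value.

Next question: what does the choice of level do to this one saddle point?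

Keeping the structures of the saddle point and of the minima on both sides as B3LYP-D3(BJ)/def2-SVP gave them, the barrier in electronic energy above the separated molecules in the gas phase is 6.5 kcal/mol at B3LYP-D3(BJ)/def2-SVP, 11.3 kcal/mol at ωB97X-D/def2-SVP, 13.1 kcal/mol at ωB97X-D/def2-TZVP and 13.1 kcal/mol at ωB97M-V/def2-TZVP.

Two shifts against the geometry's own level belong in these notes.

Set against B3LYP-D3(BJ)/def2-SVP, ωB97X-D/def2-SVP//B3LYP-D3(BJ)/def2-SVP raises the barrier, counted from the separated molecules, by 4.8 kcal/mol, both in electronic energy in the gas phase.

Set against B3LYP-D3(BJ)/def2-SVP, ωB97X-D/def2-TZVP//B3LYP-D3(BJ)/def2-SVP raises the barrier, counted from the separated molecules, by 6.6 kcal/mol, both in electronic energy in the gas phase.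

Solvent comes last, with two continuum treatments for each of two solvents.

Going from the gas phase to a conductor-like polarizable continuum model of acetonitrile at B3LYP-D3(BJ)/def2-SVP, in electronic energy, raises the barrier, counted from the separated molecules, by 3.3 kcal/mol, and going from the gas phase to the SMD (solvation model based on density) continuum model of acetonitrile at B3LYP-D3(BJ)/def2-SVP, in electronic energy, raises the barrier, counted from the separated molecules, by 3.0 kcal/mol.

For the second solvent, going from the gas phase to a conductor-like polarizable continuum model of toluene at B3LYP-D3(BJ)/def2-SVP, in electronic energy, raises the barrier, counted from the separated molecules, by 1.9 kcal/mol, and going from the gas phase to the SMD (solvation model based on density) continuum model of toluene at B3LYP-D3(BJ)/def2-SVP, in electronic energy, raises the barrier, counted from the separated molecules, by 1.5 kcal/mol.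

Where does the step lead? It ends in the vinyl sulfoxide `C[S@](=O)/C=C/C(C)(C)c1c(F)c(F)c(F)c(F)c1F`.

The path has a reaction energy in electronic energy between the minima at the two ends of the path at ωB97M-V/def2-TZVP//B3LYP-D3(BJ)/def2-SVP in the gas phase that comes to -23.9 kcal/mol.

The geometry's own level gives a reaction energy in electronic energy between the minima at the two ends of the path at B3LYP-D3(BJ)/def2-SVP in the gas phase that comes to -14.8 kcal/mol.

The calculation also yields a reaction energy in electronic energy between the separate, relaxed molecules of the two sides at ωB97M-V/def2-TZVP//B3LYP-D3(BJ)/def2-SVP in the gas phase that comes to -32.2 kcal/mol.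

Concerning the energy of the whole step, the blind forecast of -36.0 kcal/mol for the reaction energy in electronic energy between the separate, relaxed molecules of the two sides at ωB97M-V/def2-TZVP//B3LYP-D3(BJ)/def2-SVP in the gas phase lies 3.8 kcal/mol under the calculated value.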